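The bonds to be made and broken can be read off the reaction as drawn: `O=c1o[cH:1][cH:9][cH:5][cH:2]1.CC(=O)[C:8](C)=[CH2:3]>>CC(=O)[C@:8]1(C)[C@H:1]2OC(=O)[C@H:2]([CH:5]=[CH:9]2)[CH2:3]1`. As drawn, from left to right, this step is a Diels-Alder reaction of a 2-pyrone with an alkene.

Two bonds form, C2-C3 and C1-C8. No bond breaks outright, but three double bonds are gone. C3-C8 drops to a single bond. With the pyrone ring written with alternating double bonds, C2-C5 and C9-C1 each drop to a single bond, and C5-C9 rises to a double bond. The pyrone is a six-membered ring of five carbons and one oxygen: from the ring oxygen run C1, C9, C5 and C2, and C2 is joined to the carbonyl carbon that closes the ring. Each of these four labelled carbons carries one hydrogen. In the alkene, C3 is a methylene end, and C8 carries a methyl group and an acetyl group. The product is a bicyclic lactone with C1 and C2 as bridgeheads, linked by three bridges of two atoms each: the ring oxygen with the carbonyl carbon, C9 with C5, and C8 with C3. C1 bears the ring oxygen, and C2 bears the carbonyl carbon. C8 has four carbon neighbours: C1, C3, the methyl carbon and the acetyl carbon.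

Reaction energies are differences between the separate, relaxed molecules of the two sides; electronic energies in the gas phase are used throughout; one set of geometries, optimised at B3LYP-D3(BJ)/def2-SVP, serves both levels. This step's reaction energy is -11.5 kcal/mol at B3LYP/def2-SVP and -22.0 kcal/mol at B3LYP-D3(BJ)/def2-SVP, a shift of -10.5 kcal/mol. Over 317 counted steps of this class, the shift has a median of -10.4 kcal/mol, eight of ten from -12.2 kcal/mol to -8.8 kcal/mol; among those counted, this step lies inside that span. As to a further step of the class, take 10.4 kcal/mol off the value at B3LYP/def2-SVP, and the result estimates its reaction energy at B3LYP-D3(BJ)/def2-SVP; the margin is 1.8 kcal/mol, that span's farthest reach from its median; the margin is on the shift between the two levels alone, not on how accurate either level is. On this step: -11.5 kcal/mol less 10.4 kcal/mol gives -21.9 kcal/mol; at B3LYP-D3(BJ)/def2-SVP the calculation gives -22.0 kcal/mol, a gap of 0.1 kcal/mol, inside the margin.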